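Let us put the step on the board: `n1[c:1]([CH2:6]OC)c2c(cccc2Oc2cc(cc(C#N)c2)C#N)[nH]1.C1(=O)[N:5](C(c2ccccc12)=O)[O:2]>>[c:1]1(n[nH]c2cccc(Oc3cc(cc(c3)C#N)C#N)c12)[CH:6]OC.c12C(=O)[N:5](C(=O)c1cccc2)[OH:2]`.

As drawn, the step is a hydrogen atom transfer to the phthalimide N-oxyl radical.

The forecaster saw the drawings, the bonds that change, the method and what was asked, but no number. The forecaster reasoned that a radical left at C6 would have two sources of stabilisation. It reasoned that the lone pair on the ether oxygen would donate into the half-filled orbital, and it expected the electron to delocalise into the pyrazole part of the indazole. The forecaster concluded that the carbon-hydrogen bond at C6 should be fairly weak and clearly weaker than an ordinary benzylic one. It judged that the oxygen-hydrogen bond in the hydroxy imide would be moderately strong. It reasoned that the stability of the radical would pull that bond down, and it reasoned that the electron-poor imide would boost it. The forecaster expected a step close to thermoneutral and probably slightly exergonic. To the forecaster the oxyl radical was electrophilic and the ether-substituted carbon electron-rich, so polar effects should help at the saddle point. It expected a small cost for aligning the methoxy group and the ring with the breaking bond.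

For the barrier the forecaster reasoned from an electronic figure and two corrections. It reasoned that lost zero-point energy in the stretching mode would lower the figure, and it reasoned that soft modes lost in a tighter, linear transition state would add free energy back. The forecaster pictured the hydrogen about evenly shared in bond order between carbon and oxygen. It reasoned that oxygen-hydrogen bonds would be inherently shorter, so it expected C6-H6 to be the longer distance. It thought the slight exergonicity would make the transition state a little early.

Now to the calculation. Behind the geometries and energies stands a neural network potential, OrbMol v2. The potential stands in for ωB97M-V/def2-TZVPD. A small network taught on related steps at the potential's target DFT level corrected the electronic energies. On the board we also write that counting starts at the two partners' complex, with gas-phase free energy (low modes after Grimme, 298 K, 1 atm).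

How high is the climb for this hydrogen? The calculation yields a 16.8 kcal/mol barrier. The blind guess of 10.5 kcal/mol for the barrier was 6.3 kcal/mol too low. Just one starting conformer and arrangement of the partners was followed.

Now we look at the atoms, beginning with the bonds beside the moving hydrogen. C6 carries the methoxy oxygen and is bonded to C1 of the indazole ring. O2 is bonded to N5 of the imide. For the ring bond we have C6-C1 measuring 1.51 Å at the reactant end of the path, C6-C1 at 1.48 Å at the saddle and C6-C1 at 1.40 Å at the path's product end. For the bond from N5 to O2 the optimised structures have N5-O2 of length 1.25 Å in the path's first minimum, N5-O2 at 1.32 Å at the transition state and N5-O2 at 1.36 Å at the path's product end.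

At the centre, C6-H6 breaks and H6-O2 forms. On the carbon side we read C6-H6 at 1.10 Å at the path's start and C6-H6 at 1.29 Å at the saddle. The guess of 1.28 Å for C6-H6 proved 0.01 Å too short. The oxygen side shows an H6-O2 length of 1.29 Å at the saddle and H6-O2 at 0.98 Å in the path's last minimum. The blind guess of 1.23 Å for H6-O2 in the transition structure was 0.06 Å too short. Not drawn is a hydrogen bond at the saddle point and at the end, from H6 to a bridging oxygen (one bond from C6). The thermal terms come from the potential without the correction.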